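The ring of atoms in which the bonds change, the ring of the reacting atoms at the saddle point, takes three atoms from one molecule and two from the other in `[CH:3]#[N+:1][NH-:2].CC(C)(C)[CH:6]=[CH2:5]>>CC(C)(C)[C@H:6]1[CH:3]=[N:1][NH:2][CH2:5]1`. As drawn, from left to right, this step is a 1,3-dipolar cycloaddition of a nitrile imine to an alkene.

The first molecule, `[CH:3]#[N+:1][NH-:2]`, is a chain of three heavy atoms: C3, N1 and N2. C3 carries one hydrogen and is joined to N1 by a triple bond. N1 bears the formal positive charge. N2 bears the formal negative charge and one hydrogen, and it is joined to N1 by a single bond. Hydrogen is the only substituent at either end of this chain.

The second molecule, `CC(C)(C)[CH:6]=[CH2:5]`, is an alkene in which C6 and C5 are joined by a double bond. C5 is a methylene end with two hydrogens. C6 carries one hydrogen and a tert-butyl group, whose quaternary carbon is bonded directly to C6. That group is the one substituent other than hydrogen on any reacting atom of either molecule.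

Two new bonds link the molecules. C3-C6 forms between the carbon end of the chain and the substituted carbon of the alkene. N2-C5 forms between the nitrogen end of the chain and the methylene end. C3 and N2 are thus the two atoms of the chain that take up new bonds, with N1 between them. C3-N1 drops to a double bond as drawn. C6-C5 drops to a single bond. N1-N2 is drawn as a single bond on both sides of the arrow. No bond is marked as broken, and every atom of both molecules remains in the product.

The product, `CC(C)(C)[C@H:6]1[CH:3]=[N:1][NH:2][CH2:5]1`, is a five-membered ring, drawn with no formal charges. Going round it from C6, the ring runs through C3, N1, N2 and C5 and back to C6. C3 retains its hydrogen and is double-bonded to N1. N2 retains its hydrogen. C5 is a ring methylene. C6 holds its hydrogen and the tert-butyl group, and it is the one stereocentre drawn.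

Counted from the complex of the two partners, the energies are electronic, at B3LYP-D3(BJ)/def2-SVP in the gas phase; how far a bond has come is measured by the share made of its change in Wiberg bond order from end to end of the path. 12.1 kcal/mol is the barrier, -56.1 kcal/mol the reaction energy. The saddle point in numbers: C3-C6 2.33 Å (bond order 0.26) and N2-C5 2.40 Å (bond order 0.23). There the two forming bonds have come 25% of their way on the mean; in its class, 273 steps computed alike, the median is 23% and eight of ten lie between 19% and 26%: this step lies at the upper edge of that span, within a point of its end. Cut in two at their median reaction energy, -56.0 kcal/mol, these steps part so: the more downhill half has its saddle points at a median of 22%, the other half at 25%: in this class the bonds have come less far at the saddle points of the more downhill steps; this step is of the more downhill half. Three classes, computed alike and ordered by their median reaction energies, each with that median and, behind it, the median of how far the bonds have come at its saddle points: this step's class, 273 steps: -56.0 kcal/mol, 23%; a [2+2] cycloaddition of a ketene with an alkene to a cyclobutanone, 53 steps: -28.4 kcal/mol, 41%; a loss of carbon monoxide from a pyrrole-2,3-dione to an imidoylketene, 49 steps: +39.7 kcal/mol, 75%. In this step's class the bonds have come within 4 points of the class's median in eight of ten or more of the steps: so much to allow for on a next step of the class; less far the more downhill that next step is. At the more reliable ωB97M-V/def2-TZVP the median reaction energy for the loss of carbon monoxide from a pyrrole-2,3-dione to an imidoylketene would be about +31 kcal/mol in place of +39.7 kcal/mol.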